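`COC(OC)[C:2]1=[C:3](OC)[CH2:5][S:7](=O)(=O)[CH2:6]1>>COC(OC)[C:2]([C:3](OC)=[CH2:5])=[CH2:6].O=[S:7]=O`

`CO[C:3]1=[C:2](F)[CH2:6][S:7](=O)(=O)[CH2:5]1>>CO[C:3]([C:2](F)=[CH2:6])=[CH2:5].O=[S:7]=O`

As drawn, from left to right, either reaction is a cheletropic loss of sulfur dioxide from a 3-sulfolene to a diene.

The ring is the same in the dimethoxymethyl member and the fluoro member: five atoms, four of them carbon and one sulfur, with two oxygens on the sulfur. In both, the ring double bond runs between C2 and C3, and C3 carries a methoxy group. Two methylene carbons complete the ring: C5 is bonded to C3, C6 is bonded to C2, and both are bonded to S7. The same bonds change in both reactions. C5-S7 and C6-S7 break, and no new pair of atoms becomes bonded. C2-C3 drops to a single bond, and C3-C5 and C6-C2 each rise to a double bond. The one group that differs sits on C2. The dimethoxymethyl member has a carbon there bearing one hydrogen and two methoxy groups; the fluoro member has a fluorine. C2 is itself one of the reacting atoms, and it is bonded to C6, which loses its bond to S7. The products are sulfur dioxide and an open-chain diene with methylene ends at C5 and C6, the methoxy group on C3 and the varied group on C2.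

All barriers here come from one level, B3LYP-D3(BJ)/def2-SVP, in the gas phase; one set of geometries, from B3LYP-D3(BJ)/def2-SVP, serves both kinds of energy, and the harmonic frequencies come from there too; a barrier means, for both members, the height above the reactant at its lowest located minimum; gaps of 1.0 kcal/mol or less are left uncalled; the zero-point-corrected energy is the electronic energy plus the zero-point energy of the harmonic vibrations.

For the dimethoxymethyl member the barrier in electronic energy is 17.5 kcal/mol, for the fluoro member it is 19.5 kcal/mol: the two lie 2.0 kcal/mol apart, and the dimethoxymethyl member has the lower barrier.

The dimethoxymethyl member's barrier stands at 16.0 kcal/mol and the fluoro member's at 17.6 kcal/mol in the zero-point-corrected energy, a gap of 1.6 kcal/mol with the dimethoxymethyl member as the lower.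

Going from electronic energy to the zero-point-corrected energy, the barrier of the dimethoxymethyl member moves by -1.5 kcal/mol, that of the fluoro member by -1.9 kcal/mol: the gap (the fluoro member's barrier less the dimethoxymethyl member's) goes from +2.0 kcal/mol to +1.6 kcal/mol and so moves by 0.4 kcal/mol.

Among 397 counted pairs that 293 reactions of the class form, the same change of the kind of energy moves a barrier by 1.9 kcal/mol in the median and a pair's gap by 0.2 kcal/mol, sizes without sign; eight of ten gaps move by 0.3 kcal/mol or less; counted over the 225 pairs whose gap is called in electronic energy: the same order in the zero-point-corrected energy in 211, the other order in none, too close to call in 14; the count takes in this pair too.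

Turning to a further pair of the class, the gap in the zero-point-corrected energy is estimated as the gap in electronic energy, plus or minus 0.3 kcal/mol in eight cases of ten; a barrier by itself moves by 1.9 kcal/mol in the median, at least twice as far as a gap (0.2 kcal/mol); how true the harmonic treatment is lies outside these numbers.

This pair's own move of the gap, 0.4 kcal/mol, lies beyond the 0.3 kcal/mol that covers eight cases of ten; the dimethoxymethyl member has the lower barrier in electronic energy and in the zero-point-corrected energy alike: the order holds.

How often such an estimate holds was counted on some computed cases of the class; for further cases it may hold less often.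

Outside that comparison, on the same geometries, the more reliable ωB97M-V/def2-TZVP gives electronic barriers of 31.9 kcal/mol for the dimethoxymethyl member and 32.4 kcal/mol for the fluoro member. By those values the two barriers are too close to rank. With zero-point energy, by the same corrections as above, they become 30.4 kcal/mol for the dimethoxymethyl member and 30.5 kcal/mol for the fluoro member, so there the two barriers are too close to rank.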